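We start with what sits where on the board: `C[B:7](C)[CH2:3]/[CH:4]=[CH:8]/Oc1ccccc1>>C[B:7](C)[C@H:8](Oc1ccccc1)[CH:4]=[CH2:3]`. On the left, B7 carries two methyl groups and a bond to C3, a methylene end. C3 is joined to C4, C4 is double-bonded to C8, and C8 carries the phenoxy group. On the right, B7 and the phenoxy oxygen share C8, and C3 is the end of a vinyl group. So B7-C8 forms and B7-C3 breaks. C3-C4 rises to a double bond, and C4-C8 drops to a single bond.

As drawn, from left to right, this step is a 1,3-borotropic shift of an allylboron compound.

What should the energies look like from the drawing alone? The forecaster pictured a compact cyclic transition state in which the empty p orbital of boron would reach across C3, C4 and C8. The forecaster reasoned that a three-coordinate boron would make this migration intrinsically easy. Conjugation of the oxygen with the double bond should be lost in the product. The forecaster thought that donation from oxygen into the empty boron orbital would repay only part of that loss, but was mistaken to count on such donation, since the saturated C8 keeps the oxygen out of conjugation with boron. The forecaster concluded that the reaction would be somewhat uphill. Contrary to the real polarity of this enol ether, whose nucleophilic carbon is C4 and not C8, the forecaster argued that attack of the electrophilic boron on the oxygen-bearing end should keep the barrier from climbing much. The forecaster judged that the uphill reaction would push it up slightly.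

Now we need a convention for the numbers: the level is ωB97M-V/def2-TZVP//B3LYP-D3(BJ)/def2-SVP in the gas phase and the energies are given in electronic energy, unless something else is named; a barrier is counted from the reactant at its lowest located minimum. For our step, the calculation arrives at a barrier in electronic energy above the reactant at its lowest located minimum at ωB97M-V/def2-TZVP//B3LYP-D3(BJ)/def2-SVP in the gas phase that comes to 14.3 kcal/mol. The blind forecast of 14.0 kcal/mol for the barrier in electronic energy above the reactant at its lowest located minimum at ωB97M-V/def2-TZVP//B3LYP-D3(BJ)/def2-SVP in the gas phase came out 0.3 kcal/mol too low, which counts as a hit.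

From where do we count? The minimum at the reactant end of the path is a starting point of its own, and from there we write down a barrier in electronic energy above the minimum at the reactant end of the path at ωB97M-V/def2-TZVP//B3LYP-D3(BJ)/def2-SVP in the gas phase that comes to 14.3 kcal/mol.

Next we turn to the level of theory. Keeping the structures of the saddle point and of the minima on both sides as B3LYP-D3(BJ)/def2-SVP gave them, the barrier in electronic energy above the reactant at its lowest located minimum in the gas phase is 16.8 kcal/mol at B3LYP-D3(BJ)/def2-SVP, 13.1 kcal/mol at M06-2X/6-311+G(d,p), 11.9 kcal/mol at M06-2X/6-31G(d), 15.3 kcal/mol at ωB97X-D/6-311+G(d,p) and 14.3 kcal/mol at ωB97M-V/def2-TZVP. We take the shifts one at a time. To begin with, set against B3LYP-D3(BJ)/def2-SVP, ωB97X-D/6-311+G(d,p)//B3LYP-D3(BJ)/def2-SVP lowers the barrier, counted from the reactant at its lowest located minimum, by 1.5 kcal/mol, both in electronic energy in the gas phase. Then, set against B3LYP-D3(BJ)/def2-SVP, M06-2X/6-311+G(d,p)//B3LYP-D3(BJ)/def2-SVP lowers the barrier, counted from the reactant at its lowest located minimum, by 3.7 kcal/mol, both in electronic energy in the gas phase. And with the remaining basis set, set against B3LYP-D3(BJ)/def2-SVP, M06-2X/6-31G(d)//B3LYP-D3(BJ)/def2-SVP lowers the barrier, counted from the reactant at its lowest located minimum, by 4.9 kcal/mol, both in electronic energy in the gas phase.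

Where does the step lead? The path ends at a reaction energy of 2.4 kcal/mol in electronic energy between the minima at the two ends of the path at ωB97M-V/def2-TZVP//B3LYP-D3(BJ)/def2-SVP in the gas phase. The two sides also show a reaction energy of 2.4 kcal/mol in electronic energy between the separate, relaxed molecules of the two sides at ωB97M-V/def2-TZVP//B3LYP-D3(BJ)/def2-SVP in the gas phase. We add a reaction energy of 3.3 kcal/mol in electronic energy between the minima at the two ends of the path at B3LYP-D3(BJ)/def2-SVP in the gas phase. The blind forecast of 4.0 kcal/mol for the reaction energy in electronic energy between the separate, relaxed molecules of the two sides at ωB97M-V/def2-TZVP//B3LYP-D3(BJ)/def2-SVP in the gas phase came out 1.6 kcal/mol too high, which counts as a hit.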